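`F[C:8](=[CH2:1])[N-:7][N+:9]#[C:6]c1ccccc1`

Which of the bonds C6-C1, C8-C1, N7-C8 and C6-N9 have to be made, and which have to be broken, in `F[C:8](=[CH2:1])[N-:7][N+:9]#[C:6]c1ccccc1>>F[C:8]1=[N:7][N:9]=[C:6](c2ccccc2)[CH2:1]1`?

The step drawn here, read from left to right, is a 1,5-electrocyclisation of an N-vinyl nitrile imine.

Take these bonds one at a time, reading from the drawing. C6-C1 forms: it is the one new bond, and it joins C6 at one end of the open chain to the methylene end C1 at the other. No pair of bonded atoms comes apart outright in this step. C8-C1 drops to a single bond. N7-C8 rises to a double bond. C6-N9, drawn as a triple bond on the left, stands as a double bond on the right.

Now the molecules themselves. The one on the left is an open chain whose nitrile imine unit runs from C6 through N9 to N7, with a formal positive charge on N9 and a formal negative charge on N7. The vinyl group on N7 has C8 as its inner carbon and C1 as its terminal carbon. C8 bears the fluorine, C6 bears the phenyl ring, and C1 bears two hydrogens. The molecule on the right carries no formal charges. It contains a ring of five atoms, two of them nitrogen and three of them carbon.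

Energies, geometries and harmonic frequencies alike come from B3LYP-D3(BJ)/def2-SVP, gas phase; the class is one in which one molecule becomes another; both reaction energies are taken between the reactant and the product, each at its lowest located minimum, the reactant side's energy being taken off the product side's; each species counts as an ideal gas at 1 atm, 298.15 K. For this step the calculation gives a reaction energy of -36.8 kcal/mol in electronic energy and of -32.7 kcal/mol in free energy: its correction is +4.1 kcal/mol. This correction is made of +0.9 kcal/mol in zero-point energy and thermal enthalpy and +3.2 kcal/mol in the entropy term. For the 14,077 computed steps of whatever class in which one molecule becomes another, the largest with 26 non-hydrogen atoms, the median of the corrections is 0.0 kcal/mol and four in five fall between -1.7 kcal/mol and +2.8 kcal/mol; for any such step of a class not counted here the electronic reaction energy stands as the estimate; margin 2.8 kcal/mol. Among 133 counted steps of this class the median correction is +3.5 kcal/mol; +2.4 kcal/mol to +4.0 kcal/mol holds four in five; the step told here stands over that range. On a further step of the class the estimate of the reaction energy in free energy is its electronic reaction energy plus 3.5 kcal/mol, give or take 1.1 kcal/mol, that range's farthest reach from its median; what the margin covers is the correction's spread, not the error of a reaction energy. This step by the coarser rule: -36.8 kcal/mol unchanged, against -32.7 kcal/mol from the calculation, a gap of 4.1 kcal/mol, outside that rule's margin of 2.8 kcal/mol. By the class's rule the estimate is -36.8 kcal/mol plus 3.5 kcal/mol, or -33.3 kcal/mol: a gap of 0.6 kcal/mol to the computed -32.7 kcal/mol, inside that rule's margin of 1.1 kcal/mol; here the class's rule comes nearer; a step beyond the end of the class's range that lies nearer the median can still lie inside the class's margin, which is that range's longer side. On the same geometries the more reliable ωB97M-V/def2-TZVP gives this step an electronic reaction energy of -48.4 kcal/mol.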